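I start with what is drawn. One partner is `CC(=O)[C:6](C)=[N+:2]=[N-:8]`. C6 carries a methyl group and an acetyl group, and it is doubly bonded to N2. N2 bears the formal positive charge, the terminal N8 the negative one. The other partner is `Cl[C:9]#[CH:3]`. C9 carries the chlorine, C3 carries a hydrogen, and a triple bond joins them.

Now the product, `CC(=O)[C@@:6]1(C)[N:2]=[N:8][C:9](Cl)=[CH:3]1`. I walk round its ring: C6, N2, N8, C9, C3, back to C6. That makes five members. Two bonds are new. C6-C3 forms. N8-C9 forms. The carbon with the hydrogen goes to the substituted carbon, and the carbon with the chlorine goes to the terminal nitrogen. C6-N2 drops to a single bond. C3-C9 drops to a double bond. C6 ends with four different neighbours, so it becomes a stereocentre.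

At the saddle point the reacting atoms form a ring of five atoms, and the acetyl carbonyl group is s-trans to the reacting C6-N2 double bond. The saddle point and the minima on both sides were optimised at B3LYP-D3(BJ)/def2-SVP in the gas phase. Every other level is a single point on those geometries.

What do I want to know? How high is the barrier at the level of the geometries? What do the other levels give for it? Before any energy I fix the convention: barriers are counted from the separated molecules; unless something else is named they are given in electronic energy, in the gas phase, at B3LYP-D3(BJ)/def2-SVP.

I take the geometry's own level as my reference. The calculation finds a barrier in electronic energy above the separated molecules at B3LYP-D3(BJ)/def2-SVP in the gas phase that comes to 13.4 kcal/mol. For the whole step it yields a -50.7 kcal/mol reaction energy in electronic energy between the separate, relaxed molecules of the two sides at B3LYP-D3(BJ)/def2-SVP in the gas phase.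

Next I keep the name of the method and change the basis set. On the same geometries I obtain a barrier in electronic energy above the separated molecules at B3LYP-D3(BJ)/def2-TZVP//B3LYP-D3(BJ)/def2-SVP in the gas phase that comes to 15.8 kcal/mol. As for the shift, set against B3LYP-D3(BJ)/def2-SVP, B3LYP-D3(BJ)/def2-TZVP//B3LYP-D3(BJ)/def2-SVP raises the barrier, counted from the separated molecules, by 2.4 kcal/mol, both in electronic energy in the gas phase. The reaction energy here appears as a -45.7 kcal/mol reaction energy in electronic energy between the separate, relaxed molecules of the two sides at B3LYP-D3(BJ)/def2-TZVP//B3LYP-D3(BJ)/def2-SVP in the gas phase.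

Two levels remain. I get a barrier in electronic energy above the separated molecules at M06-2X/6-311+G(d,p)//B3LYP-D3(BJ)/def2-SVP in the gas phase that comes to 15.6 kcal/mol. Against my reference, set against B3LYP-D3(BJ)/def2-SVP, M06-2X/6-311+G(d,p)//B3LYP-D3(BJ)/def2-SVP raises the barrier, counted from the separated molecules, by 2.2 kcal/mol, both in electronic energy in the gas phase. Beside it stands a -53.2 kcal/mol reaction energy in electronic energy between the separate, relaxed molecules of the two sides at M06-2X/6-311+G(d,p)//B3LYP-D3(BJ)/def2-SVP in the gas phase.

The final level delivers a barrier in electronic energy above the separated molecules at M06-2X/def2-TZVP//B3LYP-D3(BJ)/def2-SVP in the gas phase that comes to 18.3 kcal/mol. Its energy for the whole step is a -48.9 kcal/mol reaction energy in electronic energy between the separate, relaxed molecules of the two sides at M06-2X/def2-TZVP//B3LYP-D3(BJ)/def2-SVP in the gas phase. For its shift, set against B3LYP-D3(BJ)/def2-SVP, M06-2X/def2-TZVP//B3LYP-D3(BJ)/def2-SVP raises the barrier, counted from the separated molecules, by 4.9 kcal/mol, both in electronic energy in the gas phase.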